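Groups first, read straight off the drawing of `C[C:6](=O)[O:5]/[CH:1]=[CH:2]\[C:8](=[O:4])C[Si](C)(C)C`. C6 is the carbonyl carbon of an acetyl group: it carries a methyl group and a carbonyl oxygen, and it is bonded to O5. O5 sits on C1, a carbon with one hydrogen. C1 is double-bonded to C2, which also has one hydrogen. C2 is joined to C8, the ketone carbon, and O4 is the carbonyl oxygen of that ketone. The remaining substituent on C8 is a trimethylsilylmethyl group: a methylene links C8 to a silicon that carries three methyl groups. With labels, the reactant is `C[Si](C)(C)C[C:8](/[CH:2]=[CH:1]\[O:5][C:6](C)=O)=[O:4]`. So the reacting chain runs O4, C8, C2, C1, O5, with the acetyl group on the O5 end and O4 free of any acyl group at the other end.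

The whole change, as drawn: `C[Si](C)(C)C[C:8](/[CH:2]=[CH:1]\[O:5][C:6](C)=O)=[O:4]>>C[Si](C)(C)C/[C:8](=[CH:2]/[CH:1]=[O:5])[O:4][C:6](C)=O`. The acetyl group moves from one end of the chain to the other: O4-C6 forms and O5-C6 breaks. The chain reorganises in the same step: C8-C2 rises to a double bond, C1-O5 rises to a double bond, O4-C8 drops to a single bond and C2-C1 drops to a single bond.

The product is `C[C:6](=O)[O:4]/[C:8](=[CH:2]\[CH:1]=[O:5])C[Si](C)(C)C`, an isomer of the reactant. C1 is now an aldehyde carbon, with O5 as its carbonyl oxygen and its one hydrogen still in place. C2 keeps its hydrogen and stands between the aldehyde carbon and C8. C8 now bears O4, and O4 carries the acetyl group, complete with its methyl group and carbonyl oxygen. The trimethylsilylmethyl group stays on C8, its methylene and silicon unchanged.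

A card of this reaction's class is counted over 38 reactions that we have computed ourselves, each with a path that joins its two ends; each is, as drawn, a 1,5-shift of an acyl group between the two oxygens of an enol ester of a 1,3-dicarbonyl compound; all of them start from an enol formate, acetate or other ester formed at the acetyl group of a 1,3-diketone, or an enol acetate formed at the formyl group of a 3-oxoaldehyde, and have 9 to 13 non-hydrogen atoms in all; of this reaction the same holds, and the card was counted without it. At ωB97M-V/def2-TZVP//B3LYP-D3(BJ)/def2-SVP in the gas phase, all energies are electronic; a barrier counts from the minimum at the reactant end of the path. Eight of ten barriers of the card lie between 11.6 kcal/mol and 15.7 kcal/mol; the median, 14.3 kcal/mol, is the estimate for this reaction. The card's test on itself: each member is left out in turn and given the median of the others; the mean absolute error is 1.5 kcal/mol, and 71% of the estimates lie within two kcal/mol. Calculated, this reaction's barrier is 14.6 kcal/mol. Against the card's middle eight tenths this barrier lies inside the span. The estimate is 0.3 kcal/mol too low; this miss is smaller than the card's mean error, 1.5 kcal/mol. At the saddle point, O4-C6 measures 1.67 Å to 1.77 Å in eight of ten of the card's reactions; the estimate, their median, is 1.74 Å, the calculated length 1.71 Å, 0.03 Å apart; O5-C6 measures 1.67 Å to 1.78 Å in eight of ten of the card's reactions; the estimate, their median, is 1.74 Å, the calculated length 1.72 Å, 0.02 Å apart. The saddle point is central, judged by how far the bond changes have come.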